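Question: for the step `C=[C:8]([C:6](C)=O)/[CH:5]=[CH:7]\O>>C=[C:8]=[CH:5][CH:7](O)[C:6](C)=O`, how high is the barrier at each of the levels applied to it, and how does each of the other levels shift it against the level of the geometry?

Answer. The bond C6-C7 forms and the bond C6-C8 breaks. C6 is the carbonyl carbon of the acetyl group, so the acetyl group as a whole leaves C8 and arrives at C7, the carbon that bears the hydroxyl group. C5 lies between C8 and C7 and keeps both of its neighbours. In the drawn structures C8-C5 rises to a double bond. C7-C5 drops to a single bond. The reactant `C=[C:8](/[CH:5]=[CH:7]\O)[C:6](C)=O` thereby turns into the product `C=[C:8]=[CH:5][CH:7](O)[C:6](C)=O`, in which C8 carries two double bonds, one to the terminal methylene carbon and one to C5. At the saddle point the reacting atoms C6, C7, C5 and C8 form a ring of four atoms.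

The saddle point and the minima on both sides of it were optimised at B3LYP-D3(BJ)/def2-SVP in the gas phase; every other level is a single point on those structures. As for the convention, energies are given in electronic energy at B3LYP-D3(BJ)/def2-SVP in the gas phase, unless something else is named, and a barrier is counted from the minimum at the reactant end of the path.

How high is the barrier at each level? For the migration of the acetyl group, keeping the structures of the saddle point and of the minima on both sides as B3LYP-D3(BJ)/def2-SVP gave them, the barrier in electronic energy above the minimum at the reactant end of the path in the gas phase is 87.1 kcal/mol at B3LYP-D3(BJ)/def2-SVP, 83.4 kcal/mol at M06-2X/def2-TZVP and 84.1 kcal/mol at ωB97M-V/def2-TZVP.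

What does the step cost or return between its two end minima? At the level of the geometry the calculation finds a reaction energy in electronic energy between the minima at the two ends of the path at B3LYP-D3(BJ)/def2-SVP in the gas phase that comes to 27.2 kcal/mol. The second level in the series yields a reaction energy in electronic energy between the minima at the two ends of the path at M06-2X/def2-TZVP//B3LYP-D3(BJ)/def2-SVP in the gas phase that comes to 20.1 kcal/mol. The third yields a reaction energy in electronic energy between the minima at the two ends of the path at ωB97M-V/def2-TZVP//B3LYP-D3(BJ)/def2-SVP in the gas phase that comes to 19.9 kcal/mol.

By how much does each single-point level shift the barrier? For the acetyl shift, set against B3LYP-D3(BJ)/def2-SVP, M06-2X/def2-TZVP//B3LYP-D3(BJ)/def2-SVP lowers the barrier, counted from the minimum at the reactant end of the path, by 3.8 kcal/mol, both in electronic energy in the gas phase. For the same saddle point, set against B3LYP-D3(BJ)/def2-SVP, ωB97M-V/def2-TZVP//B3LYP-D3(BJ)/def2-SVP lowers the barrier, counted from the minimum at the reactant end of the path, by 3.0 kcal/mol, both in electronic energy in the gas phase.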